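`[CH:7]#[N+:3][S-:9].C[C:5](C)=[CH:2]C=O>>C[C:5]1(C)[CH:7]=[N:3][S:9][C@@H:2]1C=O`

`[CH:7]#[N+:3][S-:9].C[C:5](C)=[CH:2]c1ncco1>>C[C:5]1(C)[CH:7]=[N:3][S:9][C@@H:2]1c1ncco1`

The two reactions drawn here belong to one class: read from left to right, each is a 1,3-dipolar cycloaddition of a nitrile sulfide to an alkene.

The single change between the two structures is the group on C2, an atom that gains a bond in the reaction: the formyl member has a formyl group there, and the oxazol-2-yl member has an oxazol-2-yl group, a five-membered ring joined to C2 through its carbon between nitrogen and oxygen. The remaining atoms are the same in both reactions. The nitrile sulfide has C7, which bears one hydrogen, triple-bonded to N3. N3 carries the positive formal charge and is bonded to S9, which carries the negative one. The alkene has a double bond C5-C2, with two methyl groups on C5 and one hydrogen on C2. Two bonds form, C7-C5 and S9-C2, and no bond breaks as drawn. C5-C2 drops to a single bond, and C7-N3 drops to a double bond. No bond inside the formyl group or the oxazol-2-yl group changes as drawn. Each product is an uncharged five-membered ring of C5, C7, N3, S9 and C2, in which C5 keeps its two methyl groups and C2 keeps its hydrogen and the varied group.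

No lower barrier is named where the two lie within 1.0 kcal/mol; both levels use one set of geometries, optimised at B3LYP-D3(BJ)/def2-SVP; the barriers are given in electronic energy, in the gas phase; for either member a barrier is the height above the separated molecules.

At B3LYP-D3(BJ)/def2-SVP the calculation gives 4.2 kcal/mol for the formyl member and 5.7 kcal/mol for the oxazol-2-yl member: the two lie 1.5 kcal/mol apart, and the formyl member has the lower barrier.

The formyl member comes to a barrier of 6.3 kcal/mol at B3LYP-D3(BJ)/def2-TZVP, the oxazol-2-yl member to one of 8.0 kcal/mol, a gap of 1.7 kcal/mol with the formyl member as the lower.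

With the change of level the formyl member's barrier moves by +2.1 kcal/mol and the oxazol-2-yl member's by +2.3 kcal/mol; the gap, the oxazol-2-yl member's barrier less the formyl member's, goes from +1.5 kcal/mol to +1.7 kcal/mol: a move of 0.2 kcal/mol.

For the 529 pairs counted in this class, which 374 reactions make up, the same change of level moves a barrier by 2.7 kcal/mol in the median and a pair's gap by 0.3 kcal/mol, sizes without sign; eight of ten gaps move by 0.8 kcal/mol or less; where the gap is called at B3LYP-D3(BJ)/def2-SVP, in 285 pairs, the order holds at B3LYP-D3(BJ)/def2-TZVP in 255, turns in none and is too close to call in 30; this pair is one of those counted.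

As for a further pair of this class, what the gap is at B3LYP-D3(BJ)/def2-SVP serves as the estimate at B3LYP-D3(BJ)/def2-TZVP, and eight of ten stay within 0.8 kcal/mol of that; the barriers themselves move at least twice as far: 2.7 kcal/mol in the median against 0.3 kcal/mol; how true either level is lies outside these numbers.

For this pair the gap's move is 0.2 kcal/mol: within the 0.8 kcal/mol that covers eight cases of ten; the order of the two holds, with the formyl member the lower at B3LYP-D3(BJ)/def2-SVP as at B3LYP-D3(BJ)/def2-TZVP.

How often such an estimate holds was counted on some computed cases of the class; for further cases it may hold less often.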